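How high is the barrier of this step, `CCC=[C:4]=[O:7].C[C:9](C)=[C:3]=O>>CC/C=[C:4]1\[O:7][C:3](=O)[C:9]1(C)C`, and how far does that figure vary?

Let us take the drawing before any energy, one partner at a time. On the left, C4 is the central carbon of a ketene. It has a double bond to O7 and a second double bond to a carbon that carries one hydrogen and an ethyl group, so the ethyl group stands one carbon away from C4. On the right is another ketene. Its central carbon is C3, with a double bond to an unlabelled oxygen and a double bond to C9. C9 carries two methyl groups and no hydrogen, so both methyl groups sit directly on a reacting atom.

Now the other side of the arrow. The product has a four-membered ring. Walk round it: C4 is bonded to O7, O7 to C3, C3 to C9, and C9 back to C4. Every atom of both partners is still present, so nothing leaves.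

Set the two sides against each other and the list of changes appears. C9-C4 forms, joining the carbon with the two methyl groups to the central carbon of the left partner. C3-O7 forms, which places O7 in the ring between the two former central carbons. C9-C3 drops to a single bond. C4-O7 drops to a single bond as well. Two bonds form and no bond breaks.

Some things stay as they were. C3 keeps its double bond to the unlabelled oxygen, so the ring carries a carbonyl group at C3. C4 keeps its double bond to the carbon with the ethyl group, and that double bond now stands outside the ring. C9 is the ring carbon with the two methyl groups, between C3 and C4.

Energies are electronic, at B3LYP-D3(BJ)/def2-SVP; the barrier is counted from the complex of the two partners; each number in a solvent rests on single points at the gas-phase geometries and is set against the gas phase; 0.5 kcal/mol or less counts as about the same.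

For this step the calculation gives a barrier of 19.8 kcal/mol in the gas phase.

For acetonitrile, the conductor-like model lowers the barrier by 5.9 kcal/mol; SMD lowers it by 5.5 kcal/mol.

For toluene, the conductor-like model lowers the barrier by 3.1 kcal/mol; SMD lowers it by 2.3 kcal/mol.

In the conductor-like model the barrier comes out 2.8 kcal/mol lower in acetonitrile than in toluene.

The charges are IAO charges.

The labelled atoms are, as drawn, C4 and O7 of the ketene with the ethyl group and C3 and C9 of the ketene with the two methyl groups: C9-C4 forms, C3-O7 forms, C9-C3 drops to a single bond and C4-O7 drops to a single bond.

At the transition state the labelled atoms bear 0.11 e more charge, signs aside, than at the reactant end of the path.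

In every 100 steps computed alike whose labelled atoms bear over 0.10 e more charge, signs aside, at the transition state, acetonitrile in the conductor-like model lowers the barrier in 64, raises it in 16 and leaves it about the same in 20: this step belongs to the 64 with the lower barrier; in SMD acetonitrile lowers this step's barrier.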